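For the step `CC(O)[C:9](O[CH2:2][CH2:1][OH:8])=[O:3]>>CC(O)[C:9]1([OH:3])O[CH2:2]1.[O:8]=[CH2:1]`, with C2-C9 and O3-H8 to be made and C2-C1 and O8-H8 to be broken, what happens at the named atoms and how large is the barrier? A class here gathers steps in which the same bonds change; in this step a carbon-carbon bond forms, a hydrogen-oxygen bond forms, a carbon-carbon bond breaks, a hydrogen-oxygen bond breaks, a carbon-oxygen single bond becomes a double bond and a carbon-oxygen double bond becomes a single bond; its fellow members are steps that start from one molecule, from two public data sets, recomputed here. The class takes in which changing bonds share an atom and leaves out all else in a structure; in size the members go up to 10 non-hydrogen atoms. The reactant is the monoester of lactic acid with ethylene glycol. C9 is the carbonyl carbon: it carries O3 by a double bond, the ester oxygen by a single bond, and the carbon of the lactic acid part that bears a hydroxy group and a methyl group. The ester oxygen links C9 to C2, a methylene carbon. C2 is bonded to C1, another methylene carbon, and C1 bears the hydroxy group O8-H8. At one end of this chain, O8-H8 breaks, O3-H8 forms, and C9-O3 drops to a single bond. At the carbon end, C2-C1 breaks, C2-C9 forms, and C1-O8 rises to a double bond. At the saddle point the reacting atoms C9, O3, H8, O8, C1 and C2 form a ring of six atoms. Two molecules result. One is formaldehyde, made up of C1 and O8. The other is an epoxide: its new three-membered ring holds C9, C2 and the oxygen of the ester, and C9 now bears the hydroxy group O3-H8. One level throughout, B3LYP-D3(BJ)/def2-SVP, geometries and harmonic frequencies included; 298.15 K, an ideal gas at 1 atm; in this class one molecule passes through the saddle point; each barrier is taken from the minimum at the reactant end of the path. To reach a free energy of activation the electronic barrier is corrected for zero-point energy, for thermal enthalpy and, through minus the temperature times its change, for entropy. In electronic energy the barrier is 75.4 kcal/mol, in free energy 71.8 kcal/mol: this step's correction comes to -3.6 kcal/mol. Four in five of 162 counted steps of the class show a correction from -4.0 kcal/mol to -1.5 kcal/mol, median -2.6 kcal/mol; this step's correction lies inside that range. With only the electronic barrier of a further step in hand: take off 2.6 kcal/mol, keep 1.4 kcal/mol as margin; at least four of five counted steps lay inside. Here: 75.4 kcal/mol less 2.6 kcal/mol leaves 72.8 kcal/mol, against 71.8 kcal/mol computed: 1.0 kcal/mol apart, inside the margin.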